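The first thought on seeing `CS(=O)(=O)[N:4]=[N+:3]=[N-:9].c1coc([C:6]#[CH:5])c1>>CS(=O)(=O)[n:4]1[n:3][n:9][cH:5][c:6]1-c1ccco1` would be that the sulfonyl group should leave the chain of three nitrogen atoms strongly short of electrons. As drawn, from left to right, this step is a 1,3-dipolar cycloaddition of an azide to an alkyne. Partner A is `CS(=O)(=O)[N:4]=[N+:3]=[N-:9]`, which bears N3, N4 and N9, and partner B is `[CH:5]#[C:6]c1ccco1`, which bears C5 and C6. Partner A carries the sulfonyl group on N4, N9 stands at the far end of the nitrogen chain, and N3 lies between them. Partner B ends in a carbon-carbon triple bond, with the hydrogen on C5 and the furan ring on C6. The product as drawn holds a new five-membered ring of three nitrogen atoms and two carbon atoms. Two bonds form, N4-C6 and N9-C5.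

The forecaster reasoned that the main interaction should run from the filled orbital of partner B to the empty orbital of partner A. The forecaster argued that the furyl ring should raise that filled orbital and concentrate its density on C5. The forecaster mistook N4 for the most electrophilic nitrogen, which in this azide is the terminal N9. To the forecaster, on that mistaken premise, the drawn pairing of N4 with C6 and N9 with C5 was the mismatched one, though it is in fact the matched one.

The forecaster reasoned that the sulfonyl group and the donor alkyne should pull the barrier down, and that the supposedly mismatched pairing and the furyl ring on C6 should push it up. The forecaster inferred one figure from these opposing effects. The forecaster expected the N4-C6 contact to be slightly longer than the N9-C5 contact because C6 carries the furyl ring and because the sulfonyl group on N4 should lie close to that ring. The forecaster pictured both contacts at lengths typical of a transition state midway along the path. It concluded that the transition state should be central.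

The first question for the calculation is how far apart the reacting atoms stand at the saddle point. The optimised structure has an N4-C6 distance of 2.32 Å at the transition state. The forecast of 2.26 Å for N4-C6 was 0.06 Å too short, which counts as a hit. For the other contact the computed structure has an N9-C5 distance of 2.05 Å. The forecast of 2.16 Å for N9-C5 was 0.11 Å too long, which counts as a hit. The ring of the product, for comparison, has an N4-C6 distance of 1.38 Å at the product end of the path and an N9-C5 distance of 1.36 Å.

How far have the bonds come at the saddle point? The bond orders are of Wiberg's kind, in the IAO basis and the charges are IAO charges, at B3LYP-D3(BJ)/def2-SVP. The new contacts carry an N4-C6 bond order of 0.20 at the transition state and an N9-C5 bond order of 0.37. The bonds already present in the partners stand at an N3-N9 bond order of 2.10 and a C6-C5 bond order of 2.43. N4-C6 has made 17% of its change in bond order, and N9-C5 has made 28% of its change in bond order. On average the two forming bonds stand at 22% of their change in bond order. The blind forecast that the transition state would be central does not hold: the transition state is early. Along the path the bonds change in one stage, and along the path N4-C6 lags behind N9-C5.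

The energies come next. Unless something else is named, barriers are counted from the complex of the two partners and given in electronic energy, in the gas phase, at ωB97M-V/def2-TZVP//B3LYP-D3(BJ)/def2-SVP. On the cost of reaching the saddle point from the separated molecules, the 22.9 kcal/mol of electronic energy to distort partner A, the 7.3 kcal/mol of electronic energy to distort partner B and the electronic interaction energy of -18.3 kcal/mol between them add up to the barrier of 11.9 kcal/mol in electronic energy above the separated molecules at B3LYP-D3(BJ)/def2-SVP in the gas phase. The whole step carries a reaction energy of -57.4 kcal/mol at ωB97M-V/def2-TZVP//B3LYP-D3(BJ)/def2-SVP in the gas phase, in electronic energy, between the minima at the two ends of the path. The climb to the saddle point comes out as a 25.3 kcal/mol barrier at ωB97M-V/def2-TZVP//B3LYP-D3(BJ)/def2-SVP in the gas phase, in electronic energy, above the complex of the two partners. The blind forecast of 23.0 kcal/mol for the barrier in electronic energy above the complex of the two partners at ωB97M-V/def2-TZVP//B3LYP-D3(BJ)/def2-SVP in the gas phase was 2.3 kcal/mol too low.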